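First glance at the drawing goes to the four-membered ring: `CCO[C@:5]1(C)[C:8](=O)[CH:2]=[C:3]1C>>CCO/[C:5](C)=[C:3](\C)[CH:2]=[C:8]=O`. The step drawn here, read from left to right, is an electrocyclic ring opening of a cyclobutenone to a vinylketene. What has to be read off before anything is estimated? The ring holds C5, C8, C2 and C3. C8 is the carbonyl carbon, C5 bears an ethoxy group and a methyl group, and C3 bears a methyl group. As drawn, C8-C5 breaks, C8-C2 rises to a double bond, C3-C5 rises to a double bond and C2-C3 drops to a single bond.

What would set the height of the barrier? The forecaster reasoned that the step would be one concerted event. It reasoned that the whole barrier would be the cost of stretching C8-C5 and twisting the ring ends, set against the reward of a delocalized product. The substituents on C5 should matter most. The forecaster argued that an oxygen lone pair should feed into the breaking bond as the ethoxy group rotated outward. It expected a barrier clearly below that of the parent ring opening. The methyl groups on C5 and C3 should nudge it down further. The forecaster guessed one definite height on these lines.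

And the transition state? The forecaster expected C8-C5 to be well stretched there. It expected the ketene and the new C3-C5 double bond to be only partly developed. It reasoned that ketene formation would lag behind the rotation and that the product would lie only modestly downhill. It concluded that the transition state would be central, roughly midway, and it guessed a definite length for C8-C5 at that point.

Any energy needs its terms stated first: unless something else is named, an energy here is an enthalpy at ωB97M-V/def2-TZVP on geometries from B3LYP-D3(BJ)/def2-SVP in the gas phase, and a barrier is counted from the reactant at its lowest located minimum. How far apart in energy do the two ends of the step lie? The calculation finds a reaction energy of 1.6 kcal/mol in enthalpy between the separate, relaxed molecules of the two sides at ωB97M-V/def2-TZVP//B3LYP-D3(BJ)/def2-SVP in the gas phase. Does a surrounding medium matter for the height of the climb? Here going from the gas phase to the SMD (solvation model based on density) continuum model of toluene at B3LYP-D3(BJ)/def2-SVP, in electronic energy, raises the barrier, counted from the reactant at its lowest located minimum, by 1.2 kcal/mol. Next, going from the gas phase to the SMD (solvation model based on density) continuum model of acetonitrile at B3LYP-D3(BJ)/def2-SVP, in electronic energy, raises the barrier, counted from the reactant at its lowest located minimum, by 1.8 kcal/mol. How much of the height hangs on the method? In the calculation, the barrier in enthalpy above the reactant at its lowest located minimum in the gas phase, always with the saddle point and the minima on both sides as optimised at B3LYP-D3(BJ)/def2-SVP, comes to 23.3 kcal/mol at B3LYP-D3(BJ)/def2-SVP, 24.7 kcal/mol at B3LYP/6-31G(d), 25.3 kcal/mol at PBE0-D3(BJ)/def2-TZVP, 28.5 kcal/mol at ωB97X-D/def2-SVP and 27.6 kcal/mol at ωB97M-V/def2-TZVP. The blind forecast of 25.0 kcal/mol for the barrier in enthalpy above the reactant at its lowest located minimum at ωB97M-V/def2-TZVP//B3LYP-D3(BJ)/def2-SVP in the gas phase was 2.6 kcal/mol too low. Does anything break the climb into parts? The path runs in one stage.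

Where does the breaking bond stand? The optimised structures have C8-C5 at 1.59 Å at the reactant end of the path and C8-C5 at 2.12 Å at the transition state. The forecast of 2.10 Å for C8-C5 was 0.02 Å too short, which counts as a hit.

A length leaves open what the other bonds are doing, and what the atoms carry. Bond orders and charges have to be defined before they are read: charges are IAO charges and bond orders are Wiberg bond orders in the IAO basis, at B3LYP-D3(BJ)/def2-SVP. For the carbonyl carbon the computed values are 0.35 e on C8 at the reactant end of the path and 0.35 e on C8 at the transition state. The other end of the breaking bond shows 0.17 e on C5 at the reactant end of the path and 0.13 e on C5 at the transition state. The two bonds at C8 show a C8-C5 bond order of 0.38 and a C8-C2 bond order of 1.38. The two at C3 show a C3-C5 bond order of 1.27 and a C2-C3 bond order of 1.35. C8-C5 stands at 59% of its change in bond order. How far along the path does that put the saddle point? The blind forecast that the transition state would be central holds: the transition state is central.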